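`C[N+:9](C)([O-:8])[CH2:3]/[CH:4]=[CH:1]/c1ccc(C#N)cc1>>C[N:9](C)[O:8][C@@H:1](c1ccc(C#N)cc1)[CH:4]=[CH2:3]`

`C[N+:9](C)([O-:8])[CH2:3]/[CH:4]=[CH:1]/c1cccc(F)c1>>C[N:9](C)[O:8][C@@H:1](c1cccc(F)c1)[CH:4]=[CH2:3]`

Each of the two reactions drawn here, read from left to right, is a [2,3]-Meisenheimer rearrangement of an allylic amine oxide.

Start with what stays the same in both. The core is a tertiary amine oxide: N9 carries two methyl groups, O8 and an allyl chain. As drawn, N9 has the formal plus charge and O8 the formal minus charge. The chain runs from N9 through the methylene carbon C3 to C4, and C4 is double-bonded to C1, drawn trans. C1 carries one hydrogen and an aryl ring.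

The bond changes are shared as well. C1-O8 forms and C3-N9 breaks. C1-C4 drops to a single bond, and C4-C3 rises to a double bond. O8 stays bonded to N9.

What differs is the aryl group on C1. The 4-cyanophenyl member has a cyano group on the ring, para to the ring carbon bonded to C1. The 3-fluorophenyl member has a fluorine on the ring, meta to that same carbon. C1 gains a bond to O8, so the changed group sits directly on a reacting atom, while the cyano group and the fluorine themselves sit out on the ring, off the reacting atoms.

Both products are neutral. N9 keeps its two methyl groups and is single-bonded to O8, and O8 is bonded to C1. C1 is now a stereocentre carrying hydrogen, the aryl ring and a terminal vinyl group made up of C4 and C3.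

A barrier means, for both members, the height above the reactant at its lowest located minimum; one set of geometries, from B3LYP-D3(BJ)/def2-SVP, serves both levels; electronic energy and the gas phase hold for every barrier here; gaps of 1.0 kcal/mol or less are left uncalled. At B3LYP-D3(BJ)/def2-SVP one finds a barrier of 9.7 kcal/mol for the 4-cyanophenyl member and of 9.2 kcal/mol for the 3-fluorophenyl member; with 0.5 kcal/mol between the two, the barriers are too close to call. At ωB97M-V/def2-TZVP, the 4-cyanophenyl member has a barrier of 21.9 kcal/mol and the 3-fluorophenyl member one of 20.4 kcal/mol: the two lie 1.5 kcal/mol apart, and the 3-fluorophenyl member has the lower barrier. With the change of level the 4-cyanophenyl member's barrier moves by +12.2 kcal/mol and the 3-fluorophenyl member's by +11.2 kcal/mol; taken as the 3-fluorophenyl member's barrier less the 4-cyanophenyl member's, the gap is -0.5 kcal/mol at B3LYP-D3(BJ)/def2-SVP and -1.5 kcal/mol at ωB97M-V/def2-TZVP, a move of 1.0 kcal/mol. For the 40 pairs counted in this class, which 31 reactions make up, a single barrier moves by a median of 11.2 kcal/mol, the gap of a pair by a median of 0.8 kcal/mol, signs left aside; eight of ten gaps keep within 1.5 kcal/mol; where the gap is called at B3LYP-D3(BJ)/def2-SVP, in 19 pairs, the order holds at ωB97M-V/def2-TZVP in 17, turns in none and is too close to call in 2; this pair is one of those counted. As for a further pair of this class, take the gap at B3LYP-D3(BJ)/def2-SVP as the estimate of the gap at ωB97M-V/def2-TZVP, usually to within 1.5 kcal/mol; a barrier by itself moves by 11.2 kcal/mol in the median, at least twice as far as a gap (0.8 kcal/mol); these numbers leave aside how near either level comes to the truth. The gap of this pair moves by 1.0 kcal/mol, which lies within the 1.5 kcal/mol of eight in ten; too close to call at B3LYP-D3(BJ)/def2-SVP, the pair's order is called at ωB97M-V/def2-TZVP: the 3-fluorophenyl member has the lower barrier.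

How often such an estimate holds was counted on some computed cases of the class; for further cases it may hold less often.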